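`C[CH-:7]/[NH+:8]=[CH:9]/O.C[CH3:3]`

Reading the first reactant off the drawing: C7 has a methyl group, one hydrogen and N8 on it, and C9 has a hydroxyl group, one hydrogen and N8: `C[CH-:7]/[NH+:8]=[CH:9]/O.C[CH3:3]>>C[CH:7]([NH:8][CH2:9]O)[CH2:3]C`. What changes in this step is this: a carbon-carbon bond forms, a carbon-hydrogen bond forms, a carbon-hydrogen bond breaks and a carbon-nitrogen double bond becomes a single bond; the class of this step holds steps that start from two molecules, taken from a public data set and computed anew, that share one pattern of such changes with it. For the class it counts which bonds change and which of them share an atom, nothing else in the molecules; no member has more than 10 non-hydrogen atoms.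

Note to self on the first reactant: it's an open chain of five non-hydrogen atoms, running from the methyl carbon through C7, N8 and C9 to the hydroxyl oxygen. C7 carries the formal minus charge. N8 carries the formal plus charge and one hydrogen, and has a double bond to C9. The formal charges cancel, leaving a neutral molecule. The second reactant is ethane: C3 carries a methyl group and three hydrogens, and H3 is one of those three. Ethane gets split across the two ends of the first reactant, with N8 between them. C3-H3 breaks, C7-C3 forms and C9-H3 forms. The product is one neutral open chain with no formal charges. C7 now bears a hydrogen, its methyl group, N8 and an ethyl group attached through C3. C9 bears the hydroxyl group, the former H3, a second hydrogen and N8. N8 is an amine nitrogen with one hydrogen and a single bond to each of these carbons.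

Both barriers are electronic energies in the gas phase, counted from the separated molecules, on geometries from B3LYP-D3(BJ)/def2-SVP. From B3LYP-D3(BJ)/def2-SVP to ωB97M-V/def2-TZVP this step's barrier goes from 32.5 kcal/mol to 34.8 kcal/mol: by +2.3 kcal/mol. Among the 78 steps of its class computed alike the median move is +3.1 kcal/mol; between +1.0 kcal/mol and +6.3 kcal/mol lie eight of ten: this step lies inside that span. The class's median move, +3.1 kcal/mol, is smaller than the allowance, so it is the allowance that counts; take the barrier at B3LYP-D3(BJ)/def2-SVP of a next step computed alike and add the median of its class; the barrier at ωB97M-V/def2-TZVP should lie within 3.2 kcal/mol of that: eight of ten or more of the counted steps lay inside. With nothing added this step's barrier at B3LYP-D3(BJ)/def2-SVP lies 2.3 kcal/mol from the one at ωB97M-V/def2-TZVP; the class's median brings it to 35.6 kcal/mol, which is 0.8 kcal/mol off: within the allowance. The 78 steps counted include this step.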